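`O=[CH:4][CH:5]1CCC1`

Bonds to make and break here, by label: H4-H5 to make, C4-H4 and C5-H5 to break, and C4-C5 gains double-bond character, all in `O=[CH:4][CH:5]1CCC1>>[H][H].O=[C:4]=[C:5]1CCC1`. A hydrogen-hydrogen bond forms, two carbon-hydrogen bonds break and a carbon-carbon single bond becomes a double bond: this step and the other members of its class, steps that start from one molecule, taken from two public data sets and computed anew, share this pattern of bonds. The sorting looks at the changing bonds and at which of them share an atom, at nothing beyond in the molecule; the members hold up to 9 non-hydrogen atoms. The reactant is a single molecule, an aldehyde group on a four-membered carbon ring: cyclobutanecarbaldehyde. C4 is the aldehyde carbon. It carries the oxygen through a double bond, plus H4 and C5. C5 is a ring carbon. It carries H5 and C4, and its other two bonds run to the two methylene carbons next to it in the ring. The hydrogens that react sit on neighbouring carbons, H4 on C4 and H5 on C5, and each of these carbons bears exactly one hydrogen. The new bond H4-H5 joins those two atoms into a molecule of dihydrogen, while C4-H4 and C5-H5 break in the same step. At the saddle point the reacting atoms H4, C4, C5 and H5 form a ring of four atoms. C4-C5 rises to a double bond. The other product is a ketene: C4 now has double bonds to the oxygen and to C5, and C5 bears no hydrogen. One level throughout, B3LYP-D3(BJ)/def2-SVP, gas phase, geometries and harmonic frequencies included; in this class one molecule passes through the saddle point; each barrier is taken from the minimum at the reactant end of the path. At absolute zero the vibrations still hold energy, the zero-point energy; its change up to the saddle point corrects the electronic barrier. For this step the calculation gives 80.9 kcal/mol in electronic energy and 74.3 kcal/mol with zero-point energy: its correction is -6.6 kcal/mol. The class is counted over 87 steps: their median correction is -6.7 kcal/mol, and four in five of them fall between -7.6 kcal/mol and -5.9 kcal/mol; the step told here lies inside that range. With only the electronic barrier of a further step in hand: take off 6.7 kcal/mol, keep 0.9 kcal/mol as margin; at least four of five counted steps lay inside. Applied here the rule yields 74.2 kcal/mol, the calculation 74.3 kcal/mol; that leaves 0.1 kcal/mol, which is inside the margin.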